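Which bonds change in this step, and what sits at each reacting atom?

Begin with the groups in the reactant, `CS[C:5](=[S:3])[O:6][CH2:7][CH2:8]c1ccoc1`. C5 carries a methylthio group, a double bond to S3 and a single bond to O6. O6 links C5 to C7, a methylene carbon, and C7 is bonded to C8, a second methylene carbon that bears H8 and a furan ring. The whole step as drawn is `CS[C:5](=[S:3])[O:6][CH2:7][CH2:8]c1ccoc1>>CS[C:5]([SH:3])=[O:6].c1cc([CH:8]=[CH2:7])co1`. As drawn, from left to right, this step is a Chugaev elimination.

The product side holds two separate molecules. One is `CS[C:5](=[O:6])[SH:3]`, a dithiocarbonate in which S3 bears the former H8. The other is `[CH2:7]=[CH:8]c1ccoc1`, a furan ring with a vinyl group, and C8 and C7 are the two alkene carbons of that group. The one new bond is H8-S3, as H8 passes from C8 to S3. H8-C8 is lost, and C7-O6 breaks, which parts the two molecules. C8-C7 rises to a double bond, O6-C5 rises to a double bond, and C5-S3 drops to a single bond. At the transition state, H8, S3, C5, O6, C7 and C8 form a ring of six atoms.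

One set of geometries, optimised at B3LYP-D3(BJ)/def2-SVP, serves both levels; electronic energies in the gas phase are used throughout; each reaction energy is taken between the separate, relaxed molecules of the two sides. This step's reaction energy reads 12.6 kcal/mol at B3LYP-D3(BJ)/def2-SVP and 10.8 kcal/mol at ωB97M-V/def2-TZVP: a shift of -1.8 kcal/mol. Within the class, over 148 counted steps, the median shift is -2.2 kcal/mol, with eight of ten between -3.2 kcal/mol and -0.7 kcal/mol; this step is among those counted and lies inside that span. On a further step of the class, the reaction energy at ωB97M-V/def2-TZVP is estimated as the one at B3LYP-D3(BJ)/def2-SVP less 2.2 kcal/mol; the margin is 1.5 kcal/mol (how far the span above reaches from its median); it is the shift's spread that the margin measures: how near either level comes to the true value is another matter. This step by the rule: 12.6 kcal/mol less 2.2 kcal/mol comes to 10.4 kcal/mol; at ωB97M-V/def2-TZVP the calculation gives 10.8 kcal/mol, a gap of 0.4 kcal/mol, inside the margin.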